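Notes to self on `C#[C:8][O:5][CH2:2][O:3]C(C)C>>C#[C:8][O:3]C(C)C.[O:5]=[CH2:2]`. On seeing the structures, the forecaster thought of a four-centre rearrangement within one molecule. What can be read off the drawing is this. In the reactant `C#[C:8][O:5][CH2:2][O:3]C(C)C`, O5 sits between the alkynyl carbon C8 and the methylene carbon C2, and O3 sits between C2 and the isopropyl group. In the products `C#[C:8][O:3]C(C)C` and `[CH2:2]=[O:5]`, O3 is bonded to C8 and the methylene group has gone off with O5. So O3-C8 forms, O5-C8 breaks, C2-O3 breaks, and C2-O5 rises to a double bond. The four reacting atoms make a ring of four at the saddle point.

The forecaster reasoned that a ring of four should give poor orbital overlap for making and breaking bonds at once, and it expected the barrier to be high for that reason. It also thought that O5 would stabilise positive charge building up on C2, which should take something off the barrier. The forecaster judged the bond balance to be roughly even, since the carbonyl gained would about repay what is given up. From that near balance it expected a central transition state. The forecaster pictured the breaking bond from C2 to O3 and the forming bond from O3 to C8 as stretched to the same length at the saddle point.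

The energies are electronic energies at B3LYP-D3/TZVP in the gas phase, each side as the set optimised it, each molecule on its own: the energies and the saddle point come from the RGD1 data set, which assigned the saddle point to this reaction with a trained classifier and reports no path followed from it at a DFT level. Ours are the bond orders (Wiberg, IAO basis) and the IAO charges, at B3LYP-D3(BJ)/def2-SVP on the set's geometries.

Geometry before energies. The calculation gives lengths of 1.47 Å for O3-C8 and 1.70 Å for O5-C8 and 1.61 Å for C2-O3 at the transition state. Between the two bonds to C8, O5-C8 at the transition state, 1.70 Å, is longer than O3-C8, 1.47 Å. For the bond orders the calculation gives O3-C8 with a bond order of 0.80 at the transition state and C2-O5 with a bond order of 1.18. For the two breaking bonds, the bond order of O5-C8 at the transition state, 0.53, is smaller than that of C2-O3, 0.66. On each bond's share of its change: O3-C8 has made 69% of its change in bond order at the transition state, O5-C8 has made 53% of its change in bond order, and C2-O3 has made 36% of its change in bond order. As an average, the three forming and breaking bonds have made 53% of their change in bond order on average.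

The charges are worth keeping beside this. On the formaldehyde part the calculation gives 0.17 e on C2 and -0.46 e on O5. On the other two ring atoms it gives -0.20 e on O3 and 0.18 e on C8.

Now the energies. The calculation gives a barrier of 67.4 kcal/mol above the reactant. For the step as a whole it gives a reaction energy that comes to 11.4 kcal/mol. At this level, with the products separate, the calculation puts the step further uphill than the roughly even balance that was forecast. For the back reaction it gives a reverse barrier above the separate products that comes to 55.9 kcal/mol.

Item by item, for my own calibration. On the position of the saddle point: the blind forecast that the transition state would be central holds: this is a central transition state. On the forming bond: the blind forecast of 1.95 Å for O3-C8 at the transition state was 0.48 Å too long. On the breaking bond at the methylene carbon: the forecast of 1.95 Å for C2-O3 was 0.34 Å too long. On the height: the blind forecast of 48.0 kcal/mol for the barrier was 19.4 kcal/mol too low.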